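I start with the drawing: `C/[N+:1]([O-:7])=[CH:8]/C1CC1.C[C:5](C)=[CH:4][N+](=O)[O-]>>C[N:1]1[O:7][C@@H:4]([N+](=O)[O-])[C:5](C)(C)[C@@H:8]1C1CC1`. On the left, C8 carries a cyclopropyl group and one hydrogen, and a double bond joins it to N1. N1 carries a methyl group and O7. N1 holds a positive formal charge, and O7 holds a negative one. In the second molecule, C5 carries two methyl groups, and C4 carries a nitro group and one hydrogen. A double bond joins C5 and C4.

As drawn, from left to right, this step is a 1,3-dipolar cycloaddition of a nitrone to an alkene.

Now I pin down the bonds. C8-C5 forms. O7-C4 forms. C8-N1 drops to a single bond. C5-C4 drops to a single bond. The product ring holds five atoms: N1, O7, C4, C5 and C8. In that ring, C5 carries its two methyl groups and C8 keeps the cyclopropyl group. C4 keeps the nitro group and now also carries O7. N1 keeps its methyl group, and neither N1 nor O7 carries a formal charge any more. C4 and C8 are drawn with defined stereochemistry. The path I follow is endo, with the nitro group as the reference.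

I settle two conventions, and then I walk the path. Unless something else is named, barriers are counted from the complex of the two partners and given in electronic energy, in the gas phase, at B3LYP-D3(BJ)/def2-SVP. Bond orders are Wiberg bond orders in the IAO basis.

I begin at the reactant end and look at C8 and C5, and at O7 and C4. The point at 3% of the stretch of the path in which the bonds change has an electronic energy at B3LYP-D3(BJ)/def2-SVP in the gas phase of 8.3 kcal/mol above the complex of the two partners, with 2.68 Å for C8-C5 (bond order 0.07), 2.50 Å for O7-C4 (0.06).

Where does the transition state lie? The transition state comes at 51% of the stretch of the path in which the bonds change.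

What do C8-C5 and O7-C4 look like there? The point at 51% of the stretch of the path in which the bonds change has an electronic energy at B3LYP-D3(BJ)/def2-SVP in the gas phase of 20.9 kcal/mol above the complex of the two partners, with 2.07 Å for C8-C5 (bond order 0.48), 2.06 Å for O7-C4 (0.37).

How high is the climb? The calculation gives a barrier of 20.9 kcal/mol above the complex of the two partners, in electronic energy at B3LYP-D3(BJ)/def2-SVP in the gas phase. Beside it stands a barrier of 24.2 kcal/mol above the complex of the two partners, in electronic energy at ωB97M-V/def2-TZVP//B3LYP-D3(BJ)/def2-SVP in the gas phase.

How far have the two forming bonds come at that saddle point? At the transition state the two forming bonds stand, on average, at 43% of their change in bond order; under 40% counts as early and over 60% as late, so it is central; the per cent of the stretch measures something else, the place on the way.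

Along the path the bonds change in one stage.

I move to the product side of the saddle point and check C8-C5 and O7-C4 again. The point at 98% of the stretch of the path in which the bonds change has an electronic energy at B3LYP-D3(BJ)/def2-SVP in the gas phase of 5.6 kcal/mol below the complex of the two partners, with 1.61 Å for C8-C5 (bond order 0.91), 1.49 Å for O7-C4 (0.93).

The point at 98% of that stretch is not the path's end: its energy stands 10.4 kcal/mol above the minimum at the product end of the path. In the calculation the step has a reaction energy that comes to -16.0 kcal/mol between the minima at the two ends of the path, in electronic energy at B3LYP-D3(BJ)/def2-SVP in the gas phase.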